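What barrier and what transition state belong to the step `CC(C)CC[S:4][O:6][CH2:2][C:9]#[CH:7]>>CC(C)CC[S@@:4]([CH:7]=[C:9]=[CH2:2])=[O:6]`?

The forecaster reasoned that a weak and polarized sulfur-oxygen single bond would give way to a much stronger sulfur-oxygen bond. As drawn, from left to right, this step is a [2,3]-sigmatropic rearrangement of a propargylic sulfenate to an allenyl sulfoxide.

The structures show what has to change. In the reactant, S4 carries the branched alkyl chain and O6. O6 is joined to the methylene carbon C2, C2 is joined to C9, and C9 is joined by the triple bond to the terminal carbon C7. In the product, S4 carries the same alkyl chain, the doubly bonded O6 and the carbon C7. C7, C9 and C2 make up the allenyl group, with C2 as its methylene end. C7-S4 forms and C2-O6 breaks. Along the chain, C9-C2 rises to a double bond, O6-S4 rises to a double bond, and C7-C9 drops to a double bond. The reacting atoms form a ring of five atoms: S4, O6, C2, C9 and C7.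

The forecaster judged that turning the alkyne into an allene should cost only a little, and that the whole step should release energy. The forecaster reasoned that such a step should have an early transition state resembling the reactant. C2-O6 should then be stretched only moderately beyond its normal length. The forecaster pictured the large and diffuse sulfur lone pair reaching toward C7 across a distance well beyond a normal single bond to sulfur.

For the barrier, the forecaster reasoned that the alkyl group on sulfur would add only slightly to its nucleophilicity. The unsubstituted propargyl fragment was thought to offer no stabilization of charge at C2 beyond the alkyne itself. The barrier should therefore be that of a plain sulfenate shift. The forecaster expected it to lie below those of the analogous all-carbon shifts because of the polarized sulfur-oxygen bond and the soft sulfur terminus.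

The calculation comes next, beginning with the geometry of the path. The path has a single stage, and its saddle point has a single imaginary frequency of 339i cm-1.

The bond that breaks begins with C2-O6 at 1.42 Å at the reactant end of the path, and the optimised transition state has C2-O6 at 1.87 Å at the transition state. The forecast of 1.95 Å for C2-O6 was 0.08 Å too long, which counts as a hit.

For the bond that forms, the calculation places C7-S4 at 1.83 Å at the product end of the path, and the transition state has C7-S4 at 2.28 Å at the transition state. The forecast of 2.45 Å for C7-S4 was 0.17 Å too long.

Now the energy of the step. Barriers are counted from the reactant at its lowest located minimum; unless something else is named they are given in electronic energy, in the gas phase, at ωB97M-V/def2-TZVP//B3LYP-D3(BJ)/def2-SVP. For the two sides of the reaction, the calculation gives a -4.7 kcal/mol reaction energy in electronic energy between the separate, relaxed molecules of the two sides at ωB97M-V/def2-TZVP//B3LYP-D3(BJ)/def2-SVP in the gas phase. The step has a barrier in electronic energy above the reactant at its lowest located minimum at ωB97M-V/def2-TZVP//B3LYP-D3(BJ)/def2-SVP in the gas phase that comes to 22.7 kcal/mol. The blind forecast of 21.0 kcal/mol for the barrier in electronic energy above the reactant at its lowest located minimum at ωB97M-V/def2-TZVP//B3LYP-D3(BJ)/def2-SVP in the gas phase was 1.7 kcal/mol too low, which counts as a hit.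

The last question is the look of the transition state. The charges are IAO charges and the bond orders are of Wiberg's kind, in the IAO basis, at B3LYP-D3(BJ)/def2-SVP. The two bonds named in the drawing have a bond order of 0.42 for C7-S4 at the transition state and a bond order of 0.49 for C2-O6. Along the chain, the same structure has a bond order of 1.41 for C9-C2, a bond order of 1.11 for O6-S4 and a bond order of 2.36 for C7-C9.

The atoms of the sulfur-oxygen bond carry charges as well. The calculation assigns 0.32 e on S4 at the reactant end of the path and -0.50 e on O6. The corresponding values for the saddle point are 0.68 e on S4 at the transition state and -0.65 e on O6.

Turning to the motion across the saddle point, of the stretching of the two forming and breaking bonds in the imaginary mode, C2-O6 makes up 76%.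

How far have the two bonds come? C7-S4 stands at 52% of its change in bond order at the transition state, and C2-O6 stands at 49% of its change in bond order. On average the two forming and breaking bonds stand at 50% of their change in bond order. C7-S4 and C2-O6 are about equally far along at the transition state. The blind forecast that the transition state would be early does not hold: this is a central transition state.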